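`O=[N+]([O-])c1cccc(-[c:3]2[n:10][n:11][cH:2][n:9][n:8]2)c1.C[C:6]#[CH:5]>>C[C:6]1=[CH:5][C@@H:2]2[N:11]=[N:10][C@@:3]1(c1cccc([N+](=O)[O-])c1)[N:8]=[N:9]2`

`O=[N+]([O-])c1cccc(-[c:3]2[n:10][n:11][cH:2][n:9][n:8]2)c1.CO[C:6]#[CH:5]>>CO[C:6]1=[CH:5][C@@H:2]2[N:11]=[N:10][C@@:3]1(c1cccc([N+](=O)[O-])c1)[N:8]=[N:9]2`

Each of the two reactions drawn here, read from left to right, is a Diels-Alder reaction of an azine with an alkyne.

Same in both reactions: the azine. It is a tetrazine, a six-membered ring of four nitrogens and two carbons, with the nitrogens in two adjacent pairs. Going round the ring, the atoms run C3, N10, N11, C2, N9, N8. C3 carries a phenyl ring with a nitro group meta to the link, and C2 carries a hydrogen. The other molecule is a terminal alkyne with a hydrogen on C5: propyne in the methyl member, methoxyethyne in the methoxy member. In both members two bonds form, C3-C6 and C2-C5, and these tie the two alkyne carbons across the ring. No bond breaks outright. C6-C5 drops from a triple to a double bond. Inside the old ring, C3-N8, C3-N10, N9-C2 and N11-C2 each drop to a single bond, while N8-N9 and N10-N11 rise to double bonds. The one thing changed between the members is the group on C6: a methyl group in the methyl member, a methoxy group attached through its oxygen in the methoxy member. That group sits directly on a reacting atom: C6 gains a bond, to C3. Each product is bicyclic, with bridgeheads C2 and C3 linked by three two-atom bridges, one of N8 and N9, one of N10 and N11, one of C5 and C6, each holding a double bond. All four nitrogens stay in the product, and the nitrophenyl group stays on C3.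

Both kinds of energy are computed on one set of geometries, optimised at B3LYP-D3(BJ)/def2-SVP, with the harmonic frequencies from there; the numbers compared are barriers at B3LYP-D3(BJ)/def2-SVP in the gas phase; the two barriers have the same kind of zero: the separated molecules; at 1.0 kcal/mol or less a gap counts as too close to call; the zero-point-corrected energy is the electronic energy plus the zero-point energy of the harmonic vibrations. The methyl member's barrier stands at 12.7 kcal/mol and the methoxy member's at 9.4 kcal/mol in electronic energy; between the two lies a gap of 3.3 kcal/mol, the methoxy member being the lower. In the zero-point-corrected energy, the methyl member has a barrier of 13.7 kcal/mol and the methoxy member one of 10.4 kcal/mol: the two lie 3.3 kcal/mol apart, and the methoxy member has the lower barrier. From electronic energy to the zero-point-corrected energy the methyl member's barrier moves by +1.0 kcal/mol and the methoxy member's by +1.0 kcal/mol; the gap, the methoxy member's barrier less the methyl member's, stays at -3.3 kcal/mol: unchanged to the tenth. For the 100 pairs counted in this class, which 84 reactions make up, the sizes of the moves have these medians: 1.2 kcal/mol for a barrier, 0.2 kcal/mol for a gap; for eight of ten gaps the move is 0.3 kcal/mol or less; where the gap is called in electronic energy, in 46 pairs, the order holds in the zero-point-corrected energy in 46, turns in none and is too close to call in none; this pair is among those counted. For a further pair of this class, the gap in the zero-point-corrected energy is usually found within 0.3 kcal/mol of the gap in electronic energy; a barrier by itself moves by 1.2 kcal/mol in the median, at least twice as far as a gap (0.2 kcal/mol); none of these numbers says how accurate the harmonic treatment is. This pair's gap moves by 0.0 kcal/mol, within the allowance of 0.3 kcal/mol; the order of the two holds, with the methoxy member the lower in electronic energy as in the zero-point-corrected energy.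

How often such an estimate holds was counted on some computed cases of the class; for further cases it may hold less often.

With the geometries unchanged, a better level, ωB97M-V/def2-TZVP, gives electronic barriers of 17.3 kcal/mol for the methyl member and 16.4 kcal/mol for the methoxy member. By those values the two barriers are too close to rank. With zero-point energy, by the same corrections as above, they become 18.3 kcal/mol for the methyl member and 17.4 kcal/mol for the methoxy member, so there the two barriers are too close to rank.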